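I start from the drawing: `[O-:5]/[N+](Cc1ccccc1)=C\c1c(Cl)nc2c(cc([O-])cc2)c1.[CH3:3][Cl:2]>>[N+](=C/c1cc2c(ccc([O-])c2)nc1Cl)(/[O:5][CH3:3])Cc1ccccc1.[Cl-:2]`. The forecaster pictured O5 attacking the methyl carbon C3 from the back in one step, with chloride leaving on the opposite side. In kind, the step is a halide displacement at carbon by an anion.

Now I read the structures myself. On the left, C3 carries three hydrogens and Cl2. O5 sits on the positively charged nitrogen, and that nitrogen also bears the benzyl group. A second oxygen, out on the fused ring system, bears a formal negative charge of its own. Counting the formal charges, the substrate comes to minus one overall. On the right, O5 carries the methyl group, the large molecule comes to zero, and chloride bears the minus one. Two bonds change: O5-C3 forms and C3-Cl2 breaks.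

Next, the forecaster's reasoning. The forecaster reasoned, mistakenly, that the charge on the distant ring oxygen could flow through the conjugated core toward O5; the groups stand in a meta-like relation, so resonance spreads that charge over the fused rings but not into the nitrone. It judged that this supposed flow would make O5 a much better nucleophile than the oxygen of a neutral nitrone. It expected O5 to be weaker than a localized anion, because much of the charge would stay delocalized. The forecaster assumed that bringing two molecules together would add an entropy penalty on top of the electronic barrier. It pictured the methyl group flattening at the transition state. The forecaster judged that a delocalized nucleophile and a step not strongly downhill should make that transition state central to slightly late. It inferred both bond lengths from that picture.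

Now I need energies.

The zero is the isolated molecules, with gas-phase free energy (low modes after Grimme, 1 atm and 298 K), where nothing else is named. The source of both geometries and energies is OrbMol v2, a neural network potential.

How high is the step? The computation shows a barrier that comes to 36.4 kcal/mol. The blind forecast of 23.0 kcal/mol for the barrier came out 13.4 kcal/mol too low. One initial conformer underlies the barrier.

Next comes a 45.6 kcal/mol reaction energy between the separated, relaxed molecules of the two sides.

I move to the saddle point. GFN2-xTB gave the Wiberg bond orders and the charges. The optimised structure shows an angle O5-C3-Cl2 of 175° at the transition state. For the two changing bonds I write down O5-C3 with a bond order of 0.55 in the transition structure and C3-Cl2 with a bond order of 0.32.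

Now the distances, one bond at a time. I take O5-C3 here, with O5-C3 of length 1.46 Å at the product end. Beside it I set an O5-C3 distance of 1.82 Å in the transition state. The forecast of 1.97 Å for O5-C3 came out 0.15 Å too long.

The other bond remains. For C3-Cl2 I note C3-Cl2 at 1.79 Å in the path's first minimum. Beside it I set a C3-Cl2 distance of 2.46 Å in the transition state. The forecast of 2.20 Å for C3-Cl2 proved 0.26 Å too short. The potential approximates ωB97M-V with def2-TZVPD.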